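Which bonds have to be made and broken when this step runs from left to right: `C[CH2:4][OH:3].CC[N:5]=[C:6](C)C>>C[CH:4]=[O:3].CC[NH:5][CH:6](C)C`?

As drawn, from left to right, this step is an uncatalysed transfer of two hydrogens from an alcohol to an imine.

H4-C4 and O3-H3 break, on neighbouring atoms of one molecule, and H4-C6 and H3-N5 form, on neighbouring atoms of the other. The alcohol is ethanol: C4 bears a methyl group, O3, H4 and one further hydrogen, and O3 bears H3. The imine has an ethyl group on N5, a double bond from N5 to C6, and two methyl groups on C6. C4-O3 rises to a double bond, and ethanol becomes acetaldehyde. C6-N5 drops to a single bond, and the imine becomes an amine with an ethyl group and an isopropyl group on N5.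

Every barrier here is an electronic energy at B3LYP-D3(BJ)/def2-SVP; a solvent model enters by single points alone, on the geometries optimised in the gas phase; a barrier is counted from the separated molecules. For this step a barrier of 16.9 kcal/mol in the gas phase stands beside one of 18.2 kcal/mol in a conductor-like polarizable continuum model of acetonitrile, a shift of +1.3 kcal/mol with the change of medium. Among the steps counted for the class, 167 in all, the shifts centre on a median of +1.3 kcal/mol, with eight of ten inside +0.6 kcal/mol to +1.9 kcal/mol; this step belongs to those counted and lies within that span. Where a further step of this class comes in, its barrier in the gas phase plus 1.3 kcal/mol stands for the one in the conductor-like model of acetonitrile; the margin on that is 0.7 kcal/mol, the span's greatest distance from the median; that margin is on the change of medium alone; the margin of this class is larger than half of its median shift (0.7 kcal/mol against 1.3 kcal/mol): in eight of ten counted steps the barrier shifts the same way, by +0.6 kcal/mol at one end and +1.9 kcal/mol at the other. Put to this step, the rule gives 16.9 kcal/mol plus 1.3 kcal/mol, or 18.2 kcal/mol: to the tenth the barrier computed in the conductor-like model of acetonitrile; without the 1.3 kcal/mol of the rule the gap is 1.3 kcal/mol. This step's gas-phase barrier is better taken from ωB97M-V/def2-TZVP, which on the same geometries gives 27.6 kcal/mol.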